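`[CH2:7]=[S+:1][O-:8].FC(F)(F)[C:9]#[CH:2]>>FC(F)(F)[C:9]1=[CH:2][CH2:7][S:1][O:8]1`

`N#CC[C:7](CC#N)=[S+:1][O-:8].FC(F)(F)[C:9]#[CH:2]>>N#CC[C:7]1(CC#N)[S:1][O:8][C:9](C(F)(F)F)=[CH:2]1`

One class holds both reactions shown: taken from left to right as drawn, either one is a 1,3-dipolar cycloaddition of a sulfine (a thiocarbonyl oxide) to an alkyne.

The single change between the two structures lies on C7: the hydrogen member has two hydrogen atoms there, the cyanomethyl member two cyanomethyl groups. On the left-hand side of each reaction stand two separate molecules. One is the sulfine, in which C7 is double-bonded to S1 and S1 is bonded to O8, with a formal positive charge on S1 and a formal negative charge on O8. The other is the alkyne, with a triple bond between C2, which bears a hydrogen atom, and C9, which bears the trifluoromethyl group. On the right-hand side of each reaction stands one molecule, a five-membered ring of C7, S1, O8, C9 and C2. Two new bonds close this ring: C7-C2 forms and O8-C9 forms. No bond drawn on the left-hand side is gone entirely. C7-S1 drops to a single bond, C2-C9 is now a double bond, and the formal charges on S1 and O8 are gone. The changed groups stand on C7 on each side, directly on an atom whose bonds change: on the left-hand side on the carbon end of the sulfine, on the right-hand side on the ring carbon between S1 and C2. In the cyanomethyl member a methylene carbon joins each group to C7, and the cyano group stands on that methylene carbon.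

Neither the kind of energy nor the level changes: each number is an electronic reaction energy at B3LYP-D3(BJ)/def2-SVP; reactants and products keep their gas-phase structures, and the solvent model is applied to these in a single-point calculation; which member has the lower, that is the more negative, reaction energy is said only for differences above 1.0 kcal/mol; for both members the reaction energy is taken between the separate, relaxed molecules of the two sides, right-hand side less left-hand side. In the gas phase the hydrogen member shows a reaction energy of -69.7 kcal/mol, the cyanomethyl member one of -67.9 kcal/mol: a difference of 1.8 kcal/mol, and the hydrogen member lies lower. Taken in a conductor-like polarizable continuum model of toluene, the reaction energy is -67.5 kcal/mol in the hydrogen member's case and -65.5 kcal/mol in the cyanomethyl member's; the difference comes to 2.0 kcal/mol, and the lower value belongs to the hydrogen member. Subtracting the hydrogen member's reaction energy from the cyanomethyl member's gives the energy of a formal exchange: the cyanomethyl member's reaction forwards, the hydrogen member's backwards. From the gas phase to the conductor-like model of toluene, +2.2 kcal/mol is the shift of the hydrogen member's reaction energy and +2.4 kcal/mol that of the cyanomethyl member's; with its sign, the difference is +1.8 kcal/mol before and +2.0 kcal/mol after the change, 0.2 kcal/mol apart. For this class the count runs over 566 pairs, which draw on 461 reactions: a pair's difference changes by a median of 0.3 kcal/mol, against 2.5 kcal/mol for a reaction energy alone, both as sizes; in eight pairs out of ten the change is 0.5 kcal/mol or less; a lower member is named in the gas phase in 435 pairs; in the conductor-like model of toluene that member stays lower in 422, gives way in none, and the call is too close in 13; this pair was itself counted. Given a further pair from this class, no correction is applied: the difference in the gas phase is taken over in the conductor-like model of toluene, and eight times out of ten that misses by 0.5 kcal/mol or less; in 422 of the 435 ranked pairs the lower member stays the same; single reaction energies are shifted at least twice as much, 2.5 kcal/mol against 0.3 kcal/mol in the median; whether the continuum model is right in itself, these counts do not say. This pair: a change of 0.2 kcal/mol in the difference, within the 0.5 kcal/mol that covers eight pairs in ten; in the gas phase as in the conductor-like model of toluene, the lower reaction energy belongs to the hydrogen member.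

How often such an estimate holds was counted on some computed cases of the class; for further cases it may hold less often.

The def2-SVP basis is too small for the bonds of oxidised sulfur. With the geometries unchanged, a better level, ωB97M-V/def2-TZVP, gives gas-phase reaction energies of -56.5 kcal/mol for the hydrogen member and -57.0 kcal/mol for the cyanomethyl member. By those values the two reaction energies are too close to rank. In toluene, by the same solvent shifts as above, they become -54.3 kcal/mol for the hydrogen member and -54.6 kcal/mol for the cyanomethyl member, so there the two reaction energies are too close to rank.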